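The forecaster could see the structures of the two molecules, the bonds that change, the level and the medium; it could see no number of the calculation. The step as drawn is `c1ccc([CH:8]=[N+:6]=[N-:5])cc1.CS[C:3]#[C:4]C>>CS[C:3]1=[C:4](C)[N:5]=[N:6][C@@H:8]1c1ccccc1`. The step drawn here, read from left to right, is a 1,3-dipolar cycloaddition of a diazo compound to an alkyne. Partner A is `[N-:5]=[N+:6]=[CH:8]c1ccccc1`, which bears N5, N6 and C8, and partner B is `C[C:4]#[C:3]SC`, which bears C3 and C4. C3 carries the methylthio group, C4 carries the methyl group, and C8 carries the phenyl group and one hydrogen. The bonds C8-C3 and N5-C4 form and close a five-membered ring, C8-N6 drops to a single bond, and C3-C4 drops to a double bond.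

The forecaster reasoned that the diazo carbon C8 would be the nucleophilic end of the dipole. It reasoned that the sulfur lone pair would donate into the triple bond and leave C3 relatively electron-poor. The forecaster concluded that the carbon-carbon bond between these two atoms should form ahead of the nitrogen-carbon bond. C8-C3 should therefore be the shorter of the two at the transition state, and N5-C4 should lag behind it. The phenyl group on C8 was thought to make the dipole a softer and more delocalized partner. The forecaster judged the alkyne electron-rich, so it expected only a moderate frontier-orbital match with a diazo compound. The barrier should be a little above that of an activated alkyne, and it should stay well below that of an unactivated one. The forecaster pictured an alkyne that had bent only slightly and a diazo group that was still close to linear. With both new bonds much longer than in the product, the transition state should lie early on the path.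

The setting, unless another is named: electronic energy, B3LYP-D3(BJ)/def2-TZVP//B3LYP-D3(BJ)/def2-SVP, the gas phase, with a barrier measured from the separated molecules. In the calculation the two molecules pass through a saddle point with a single imaginary frequency of 424i cm-1, and along the path the bonds change in one stage. The energy of that saddle point can be split into what each molecule pays for its deformation and what the two gain from their contact. The electronic distortion energy of partner A at B3LYP-D3(BJ)/def2-SVP in the gas phase, 17.5 kcal/mol, is larger than that of partner B, 10.9 kcal/mol. The 17.5 kcal/mol of electronic energy to distort partner A, the 10.9 kcal/mol of electronic energy to distort partner B and the electronic interaction energy of -16.3 kcal/mol between them add up to the barrier of 12.1 kcal/mol in electronic energy above the separated molecules at B3LYP-D3(BJ)/def2-SVP in the gas phase. The surrounding medium comes next. Going from the gas phase to the SMD (solvation model based on density) continuum model of toluene at B3LYP-D3(BJ)/def2-SVP, in electronic energy, moves the barrier, counted from the separated molecules, by 0.9 kcal/mol: the two values count as about the same. For the other solvent, going from the gas phase to the SMD (solvation model based on density) continuum model of acetonitrile at B3LYP-D3(BJ)/def2-SVP, in electronic energy, raises the barrier, counted from the separated molecules, by 1.3 kcal/mol. The next question is how high the barrier stands across the functionals and basis sets. With the saddle point and the minima on both sides kept as optimised at B3LYP-D3(BJ)/def2-SVP, the barrier in electronic energy above the separated molecules in the gas phase comes to 12.1 kcal/mol at B3LYP-D3(BJ)/def2-SVP, 18.1 kcal/mol at M06-2X/def2-TZVP, 13.8 kcal/mol at PBE0-D3(BJ)/def2-TZVP, 16.8 kcal/mol at ωB97X-D/6-311+G(d,p) and 14.5 kcal/mol at B3LYP-D3(BJ)/def2-TZVP. The blind forecast of 15.0 kcal/mol for the barrier in electronic energy above the separated molecules at B3LYP-D3(BJ)/def2-TZVP//B3LYP-D3(BJ)/def2-SVP in the gas phase came out 0.5 kcal/mol too high, which counts as a hit. Past the saddle point the path runs on to the product, with a reaction energy of -46.5 kcal/mol at B3LYP-D3(BJ)/def2-TZVP//B3LYP-D3(BJ)/def2-SVP in the gas phase, in electronic energy, between the separate, relaxed molecules of the two sides.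

Now the two new bonds, each traced from the product back to the saddle point. The carbon-carbon bond reaches C8-C3 at 1.51 Å at the product end of the path, and the optimised saddle point has C8-C3 at 2.30 Å at the transition state. The forecast of 2.22 Å for C8-C3 came out 0.08 Å too short, which counts as a hit. On the nitrogen side, the product carries N5-C4 at 1.43 Å at the product end of the path, and the saddle point carries N5-C4 at 2.24 Å at the transition state. The forecast of 2.62 Å for N5-C4 came out 0.38 Å too long. The guess that C8-C3 would be the shorter of the two at the transition state did not hold. The imaginary mode divides the motion between these two bonds: of the stretching of the two forming bonds in the imaginary mode, C8-C3 makes up 53%, and of the stretching of the two forming bonds in the imaginary mode, N5-C4 makes up 47%.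

How far the bonds have changed is a matter of bond orders, and the charges are IAO charges and the bond orders are of Wiberg's kind, in the IAO basis, at B3LYP-D3(BJ)/def2-SVP. Of the two forming bonds, the bond order of C8-C3 at the transition state, 0.27, and that of N5-C4, 0.27, are about the same. The pair carries a synchronicity of 0.94 at the transition state. Among the bonds that the two molecules bring along, the saddle point has C8-N6 with a bond order of 1.28 at the transition state, C3-C4 with a bond order of 2.42 and N5-N6 with a bond order of 2.27. C8-C3 has covered 28% of the way to its product bond order, and N5-C4 has covered 25% of the way to its product bond order. On average the two forming bonds stand at 26% of their change in bond order. The blind forecast that the transition state would be early holds: the saddle point is early. On the same geometries the more reliable ωB97M-V/def2-TZVP gives this step a reaction energy of -54.6 kcal/mol.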